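Which bonds have to be made and broken in `C[C@H:3]1[CH:6]=[C:2](Cl)[CH2:9][N:1]=[N:4]1>>C/[CH:3]=[CH:6]/[C:2](Cl)=[CH2:9].[N:1]#[N:4]`? Start with the breaking: two bonds break, C3-N4 and C9-N1. And the making? Look at the atom pairs on the right-hand side and you find no pair that was apart on the left: every bond in the products joins atoms that are bonded in the reactant. The rest of the work lies in the bond orders. C3-C6 rises to a double bond. C2-C9 rises to a double bond. N1-N4 rises to a triple bond. C6-C2 drops to a single bond.

Now read the reactant itself. It is a ring of six atoms, running C3, C6, C2, C9, N1, N4 and back to C3. It holds two double bonds, C6-C2 and N1-N4. C3 carries the methyl group and one hydrogen, and it is a stereocentre as drawn. C2 carries the chlorine, and C9 is a methylene group. C3 and C9 are the two ring carbons bonded to nitrogen.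

What leaves? N1 and N4 stay bonded to each other and depart as `N#N`. What stays behind? The four ring carbons remain as an open chain, C3, C6, C2, C9 in a row, and that chain is the diene `[CH2:9]=[C:2](Cl)/[CH:6]=[CH:3]/C`. Its double bonds lie at C3-C6 and C2-C9, with the single bond C6-C2 between them. The methyl group sits on C3 at one end, C9 is the methylene end, and the chlorine stays on the inner carbon C2. The C3-C6 double bond is drawn trans, and C3 is no stereocentre in the product. One molecule goes in and two come out.

So how high is the barrier to all this?

No structure was relaxed in a solvent: each number there rests on single points at the gas-phase geometries and is set against the gas phase; energies are electronic, at B3LYP-D3(BJ)/def2-SVP, the barrier counted from the minimum at the reactant end of the path; 0.5 kcal/mol or less counts as about the same. The calculation finds a barrier of 8.8 kcal/mol in the gas phase. The conductor-like model raises the barrier by 1.5 kcal/mol in acetonitrile and raises it by 0.9 kcal/mol in toluene. SMD raises the barrier by 2.1 kcal/mol in acetonitrile and raises it by 1.2 kcal/mol in toluene. The two continuum models part most for acetonitrile: SMD gives a barrier 0.6 kcal/mol higher than the conductor-like model. Charges are IAO charges. The labelled atoms are C3, C6, C2, C9, N1 and N4, the ring atoms of the reactant as drawn; at them C3-N4 and C9-N1 break, C3-C6 and C2-C9 rise to double bonds, N1-N4 rises to a triple bond and C6-C2 drops to a single bond. The labelled atoms bear about as much charge, whatever its sign, at the transition state as at the reactant end of the path. Take 100 steps computed alike whose labelled atoms bear about as much charge, signs aside, at the transition state: acetonitrile in the conductor-like model lowers the barrier in 51 of them, leaves it about the same in 33 and raises it in 16; this step is among the 16 with the higher barrier; in SMD acetonitrile raises this step's barrier.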